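`CC(=O)C[C:7](=O)[CH2:9][CH3:3]`

Four atoms make up the ring in which the bonds change at the saddle point: H3, C3, C9 and C7. What has to be known about them before any energy is asked for? The reaction is `CC(=O)C[C:7](=O)[CH2:9][CH3:3]>>CC(=O)C[CH:7]=O.[CH2:3]=[CH2:9]`. In the reactant `CC(=O)C[C:7](=O)[CH2:9][CH3:3]` the carbonyl carbon C7 carries an ethyl group, with C9 attached to C7 and the terminal carbon C3 holding H3. The products are the aldehyde `CC(=O)C[CH:7]=O` and ethene, `[CH2:3]=[CH2:9]`. Reading one side against the other gives the list of changes. C9-C7 breaks. C3-H3 breaks. C7-H3 forms, and this puts the hydrogen on the carbonyl carbon. C9-C3 rises to a double bond. The second carbonyl group, the methylene between the two carbonyl groups and the methyl end are drawn alike on both sides of the arrow.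

A sceptic then asks where the geometries come from. The saddle point and the minima on both sides of it were optimised at B3LYP-D3(BJ)/def2-SVP in the gas phase; any other level enters as a single point on those structures. Before a figure is quoted, what kind of figure is it? The convention is this: unless something else is named, an energy here is an electronic energy at B3LYP-D3(BJ)/def2-SVP in the gas phase, and a barrier is counted from the minimum at the reactant end of the path.

How high is the climb through this four-membered arrangement, and how much does the answer depend on who is asked? For the step as optimised, the calculation gives a barrier of 87.2 kcal/mol in electronic energy above the minimum at the reactant end of the path at B3LYP-D3(BJ)/def2-SVP in the gas phase. What does the same functional say once its dispersion correction is left off? There the calculation gives a barrier of 87.9 kcal/mol in electronic energy above the minimum at the reactant end of the path at B3LYP/def2-SVP//B3LYP-D3(BJ)/def2-SVP in the gas phase. And what of another functional with another basis set? From that single point the calculation gives a barrier of 86.3 kcal/mol in electronic energy above the minimum at the reactant end of the path at M06-2X/def2-TZVP//B3LYP-D3(BJ)/def2-SVP in the gas phase.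

A barrier says nothing about where the path ends, and that is a separate question. Where do aldehyde and ethene lie against the diketone? At the geometry's own level the calculation gives a reaction energy of 34.1 kcal/mol in electronic energy between the minima at the two ends of the path at B3LYP-D3(BJ)/def2-SVP in the gas phase. With the dispersion term absent it gives a reaction energy of 32.5 kcal/mol in electronic energy between the minima at the two ends of the path at B3LYP/def2-SVP//B3LYP-D3(BJ)/def2-SVP in the gas phase. The other functional yields a reaction energy of 33.6 kcal/mol in electronic energy between the minima at the two ends of the path at M06-2X/def2-TZVP//B3LYP-D3(BJ)/def2-SVP in the gas phase.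

What remains to be asked is the size of each displacement of the barrier against the geometry's own level. As for the correction term, at B3LYP-D3(BJ)/def2-SVP, in electronic energy, the D3(BJ) dispersion term moves the barrier, counted from the minimum at the reactant end of the path, by 0.7 kcal/mol, which counts as about the same. As for the change of functional and basis set, going from B3LYP-D3(BJ)/def2-SVP to M06-2X/def2-TZVP//B3LYP-D3(BJ)/def2-SVP, in electronic energy in the gas phase, moves the barrier, counted from the minimum at the reactant end of the path, by 0.9 kcal/mol, which counts as about the same.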